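Notes for later, drawings up front: `[H]/N=[C:13]1/[C:4](=O)[NH:7][CH2:10]1>>[NH:7]=[CH2:10].N=[C:13]=[C:4]=O` is the first reaction, and `C=[C:9]([C:6](N)=[C:3](N)[NH2:8])[CH3:11]>>[CH4:11].[H]/[N:8]=[C:3](\N)[C:6](N)=[C:9]=C` is the second reaction. Both carry labels on the reacting atoms, and these notes go by those labels.

Start with what goes into the first reaction, `[H]/N=[C:13]1/[C:4](=O)[NH:7][CH2:10]1`. It is a single ring of four atoms, and walking round it gives C13, C4, N7, C10 and back to C13. C4 is a carbonyl carbon with its oxygen outside the ring. N7, the ring nitrogen next to it, bears one hydrogen, and the pair C4 and N7 make the molecule a ring amide. C10 is a methylene carbon sitting between N7 and C13. C13 carries an imine outside the ring: a nitrogen double-bonded to it, with one hydrogen of its own. C13 and C4 are neighbours in the ring, an imine carbon and a carbonyl carbon joined by a single bond. Four hydrogens in all: one on N7, two on C10, one on the imine nitrogen. No atom bears a formal charge.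

Two bonds break, C10-C13 and N7-C4, and they are opposite sides of the ring. The two remaining sides stay in place and change their order: C4-C13 rises to a double bond, and C10-N7 rises to a double bond. No bond forms between atoms that were apart, and every hydrogen stays on the atom that carried it. The carbonyl oxygen and the imine nitrogen keep their double bonds as drawn. What comes out is two molecules where there was one. C10 and N7 leave as the small imine `[NH:7]=[CH2:10]`. C13 and C4 end up in `N=[C:13]=[C:4]=O`, an unbroken run of double bonds from the imine nitrogen through C13 and C4 to the oxygen. The ring is gone, and two double bonds stand where the drawing had two single ones. At the transition state the reacting atoms form a ring of four atoms, C4, N7, C10 and C13.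

All barriers here stand at ωB97M-V/def2-TZVP on geometries from B3LYP-D3(BJ)/def2-SVP in the gas phase; each barrier is counted from the minimum at the reactant end of the path. A frequency calculation at B3LYP-D3(BJ)/def2-SVP gives the zero-point and thermal terms; the temperature is 298.15 K. For the first reaction, in kcal/mol: 73.1 in electronic energy, 69.4 with zero-point energy, 70.1 as an enthalpy, 68.6 as a free energy (harmonic, 1 atm), 68.6 as a free energy (low modes after Grimme, 1 M).

The second reaction begins from an open chain, `C=[C:9]([C:6](N)=[C:3](N)[NH2:8])[CH3:11]`. Its backbone is a diene: a methylene end double-bonded to C9, C9 singly bonded to C6, and C6 double-bonded to C3. C9 also bears the methyl carbon C11. C6 bears one amino group. C3 bears two amino groups, and the nitrogen of one of them is N8, with H8 and one further hydrogen on it. The hydrogens count off as two on the methylene end, three on C11 and two on each of the three amino nitrogens, eleven in all.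

Here one bond forms and two break. C11-H8 forms, N8-H8 breaks and C11-C9 breaks. H8 passes from N8 to C11, and C11 leaves the chain with it as methane, `[CH4:11]`. Along the chain the double bonds shift: C3-N8 rises to a double bond, C6-C3 drops to a single bond and C6-C9 rises to a double bond. The methylene end stays double-bonded to C9 throughout, and the amino group on C6 and the other one on C3 are drawn unchanged. What remains is `[H]/[N:8]=[C:3](\N)[C:6](N)=[C:9]=C`. N8 is an imine nitrogen there, with one hydrogen, double-bonded to C3. C6, C9 and the methylene end form a run of two double bonds meeting at C9. A methane molecule and a chain with a new imine and two adjacent double bonds are there at the end; the diene is gone. At the transition state the reacting atoms form a ring of six atoms: H8, N8, C3, C6, C9 and C11.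

From electronic energy to free energy, the second reaction's barrier in kcal/mol reads 77.5 (electronic energy), 70.8 (zero-point energy added), 71.3 (enthalpy), 70.4 (free energy, harmonic, 1 atm), 70.2 (free energy, low modes after Grimme, 1 M).

With the two drawings next to each other, one or more of the bonds that form or break in the second reaction end at a hydrogen atom, in the first reaction none does; both start from one molecule and end as more than one; the two are paired because their electronic barriers lie within 5.0 kcal/mol, their heavy atoms within three, they share no molecule and are not of one class. Each reaction cuts one carbon-carbon single bond. Each ends with consecutive double bonds in one of its products. Each product set counts two molecules, one of them a single-carbon fragment: the small imine in the first reaction, methane in the second. The starting points differ. The first reaction opens a ring of four atoms, and the second trims an open chain. The first reactant has six heavy atoms, among them two nitrogens and one oxygen, and the second has eight, among them three nitrogens and no oxygen. The first reaction's reactant carries a ring amide and an imine; the second's carries a diene and three amino groups. In the first reaction two ring bonds break and every bond to hydrogen stays as drawn. In the second reaction a carbon-carbon bond and a nitrogen-hydrogen bond break, and a carbon-hydrogen bond forms. H8 crosses from N8 to C11 in the same step. At the transition state the first reaction has a ring of four atoms and the second a ring of six.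

From 1 atm to 1 M neither free-energy barrier moves: in each reaction one species becomes one saddle point. Apart from the standard state, the last step moves the first reaction's barrier by about +0.1 and the second's by about -0.2 kcal/mol: the low modes' treatment after Grimme.

In electronic energy the second reaction's barrier is the higher by 4.4 kcal/mol, in free energy (low modes after Grimme, 1 M) by 1.6 kcal/mol: the gap has shrunk by 2.8 kcal/mol. Step by step, the first reaction's barrier less the second's changes by +3.0 with zero-point energy, by +0.2 on the way to enthalpy, by -0.6 on the way to free energy and by +0.2 kcal/mol in the last step: together +2.8 kcal/mol, from -4.4 kcal/mol in electronic energy to -1.6 kcal/mol in free energy (low modes after Grimme, 1 M); a plus raises the first reaction's barrier against the second's. No other step moves the gap as far as zero-point energy does; that step leads in 81 of every 100 pairs of this kind (a hydrogen at the changing bonds in one reaction alone; both from one molecule to more than one) drawn as this one is, computed alike, in which one step leads at all; what zero-point energy gives, the step to free energy takes back in part. Zero-point energy shifts the second reaction's barrier by -6.7 and the first reaction's by -3.7 kcal/mol; 3.0 kcal/mol lies between the two steps, and the lower one is the second reaction's.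

N8-H8 is the nitrogen-hydrogen bond on one of the two amino groups at C3, at the end of the diene in the second reaction as drawn. Above 2,500 cm-1 the first reaction has four modes in the reactant and four at the saddle point, the second eleven and ten; in both the first count equals the number of bonds to hydrogen atoms; the second reaction has one such mode fewer at its saddle point and one bond to hydrogen that breaks, N8-H8; the first reaction has none fewer and none that breaks. For the bonds to hydrogen and for everything else, the modes above 2,500 cm-1 move the first reaction's barrier by 0.0 and the second's by -5.2 kcal/mol: the second reaction's part is the lower by 5.2 kcal/mol; all other modes together move the first's by -3.7 and the second's by -1.5 kcal/mol. Back to the two reactions as drawn, in this pair, as in 82 of 100 of its kind, the lower zero-point step is that of the reaction with a hydrogen among the atoms whose bonds form or break; here every pair of the kind is counted, whichever step leads, and only the two zero-point steps are compared. The modes above 2,500 cm-1 are the stretches of the bonds to hydrogen; in the second reaction the hydrogen whose bond breaks has no such stretch at the saddle point, and that stretch's zero-point energy comes off the barrier; of the 5.2 kcal/mol that the modes above 2,500 cm-1 put between the two zero-point steps, all other modes together take back 2.2 kcal/mol.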